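Let's begin at the reactant end of the path, where you have two separate molecules and every bond stands as drawn on the left of this scheme: `[cH:8]1[cH:5][n:9][n:2][cH:10][n:4]1.N#CC[CH:1]=[CH2:3]>>N#CC[C@H:1]1[C@@H:5]2[CH:8]=[N:4][C@@H:10]([N:2]=[N:9]2)[CH2:3]1`. The step drawn here, read from left to right, is a Diels-Alder reaction of an azine with an alkene or allene.

Take the left side slowly. The first molecule, `[cH:8]1[cH:5][n:9][n:2][cH:10][n:4]1`, is a six-membered ring of three carbons and three nitrogens; walk round it and you pass C8, C5, N9, N2, C10 and N4, then come back to C8. N9 and N2 are neighbours, and N4 stands alone between C8 and C10. Its partner, `[CH2:3]=[CH:1]CC#N`, is a short chain: a cyano group, a methylene link, then C1, joined by a double bond to the terminal carbon C3.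

Now look at the right side, `N#CC[C@@H:1]1[CH2:3][C@H:10]2[N:4]=[CH:8][C@@H:5]1[N:9]=[N:2]2`. Two bonds form, C5-C1 and C10-C3. You can see that C5 and C10 stand opposite each other in the ring, so the chain's two alkene carbons span it: C5 and C10 are now bridgeheads, joined by three bridges of two atoms each, namely C8 and N4, N9 and N2, C1 and C3. Read the drawing bond by bond and the rest comes out too: N9-N2 rises to a double bond, C8-N4 rises to a double bond, and C1-C3, C5-N9, N2-C10, C8-C5 and C10-N4 each drops to a single bond. The cyano group is drawn alike on both sides.

What the drawing leaves open is the path itself: where the transition state lies, how high it stands, and how far the two new bonds have come there. Keep two conventions in mind for what comes next. The setting, unless another is named: electronic energy, B3LYP-D3(BJ)/def2-SVP, the gas phase, with a barrier measured from the complex of the two partners. Bond orders are Wiberg bond orders in the IAO basis. The path runs in one stage.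

How far apart are C5 and C1, and C10 and C3, at the start of the changes? 3% of the way along the stretch of the path in which the bonds change, the electronic energy at B3LYP-D3(BJ)/def2-SVP in the gas phase lies 10.2 kcal/mol above the complex of the two partners; C5-C1 measures 2.70 Å (bond order 0.05), C10-C3 measures 2.59 Å (0.06).

Where does the transition state lie? The transition state lies at 54% of the stretch of the path in which the bonds change.

How high does it stand? The climb comes out as a barrier of 24.2 kcal/mol above the complex of the two partners, in electronic energy at B3LYP-D3(BJ)/def2-SVP in the gas phase. Beside it stands a barrier of 25.8 kcal/mol above the complex of the two partners, in electronic energy at ωB97M-V/def2-TZVP//B3LYP-D3(BJ)/def2-SVP in the gas phase.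

How far have the two forming bonds come at that point? At the transition state the two forming bonds stand, on average, at 42% of their change in bond order; under 40% counts as early and over 60% as late, so it is central; the per cent of the stretch measures something else, the place on the way.

Now put your finger on C5-C1 and C10-C3: what do they look like there? 54% of the way along the stretch of the path in which the bonds change, the electronic energy at B3LYP-D3(BJ)/def2-SVP in the gas phase lies 24.2 kcal/mol above the complex of the two partners; C5-C1 measures 2.19 Å (bond order 0.37), C10-C3 measures 2.08 Å (0.43). The point at 54% of that stretch is not the path's end: its energy stands 32.2 kcal/mol above the minimum at the product end of the path. The calculation gives a -8.0 kcal/mol reaction energy between the minima at the two ends of the path, in electronic energy at B3LYP-D3(BJ)/def2-SVP in the gas phase. B3LYP-D3(BJ)/def2-SVP puts this step's reaction energy too high: on the same geometries ωB97M-V/def2-TZVP gives -13.4 kcal/mol.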